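Begin with what the forecaster could see, and what it could not. It had the structures, the list of bonds that change, the level and the medium, and it had no number from the calculation. So look at the drawing as it did. The reaction is `COC(OC)[C:2]1=[CH:5][CH2:1][C:6](=[O:8])[CH2:9]1>>COC(OC)[C:2]([CH:5]=[CH2:1])=[CH2:9].[C-:6]#[O+:8]`.

The reactant is a five-membered ring. Count the atoms with me: C2, C5, C1, C6 and C9. C6 is the carbonyl carbon, joined to C1 and C9, and C2 and C5 share the double bond of the ring. The dimethoxymethyl group stands on C2. What has to happen? C1-C6 and C9-C6 break. C1 is joined to C5 and C9 to C2, so each of these two carbons keeps one neighbour from the ring. C1-C5 and C2-C9 rise to double bonds, C5-C2 drops to a single bond and C6-O8 rises to a triple bond. Out come the diene `C=CC(=C)C(OC)OC` and carbon monoxide, `[C-]#[O+]`.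

What price would you put on that? The forecaster reasoned that two strong single bonds would break at once. It expected the relief to come only late, from conjugation in the diene and from the strong triple bond of the leaving fragment. It concluded that the barrier would be high.

How would the two breaking bonds share the stretch? The forecaster reasoned, mistakenly, that the dimethoxymethyl group could act only through C9, though the group can also reach the C1 side through the C5-C2 double bond. It thought the group mildly electron-withdrawing and expected the C2-C9 double bond to form slightly more readily. The forecaster expected C9-C6 to run a little ahead of C1-C6, with both bonds well stretched and C9-C6 stretched somewhat more. The forecaster pictured the transition state in the middle of the path, with the diene not yet planar and the carbon monoxide not yet free.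

Now to the calculation. It locates a saddle point with a single imaginary frequency of 487i cm-1. Take the C1 side. The path begins with a C1-C6 distance of 1.54 Å at the reactant end of the path and arrives at a C1-C6 distance of 2.16 Å at the transition state. The forecast of 2.08 Å for C1-C6 came out 0.08 Å too short, which counts as a hit.

Turn to the C9 side. Here the path begins with a C9-C6 distance of 1.54 Å at the reactant end of the path and arrives at a C9-C6 distance of 2.11 Å at the transition state. The forecast of 2.18 Å for C9-C6 came out 0.07 Å too long, which counts as a hit. Set side by side, C1-C6 at the transition state, 2.16 Å, is longer than C9-C6, 2.11 Å.

Distances are one measure, and now you need a second: by bond order is meant the Wiberg bond order in the IAO basis, by charge the IAO charge, at B3LYP-D3(BJ)/def2-SVP. How far have the two bonds come? The bond order of C1-C6 at the transition state, 0.39, and that of C9-C6, 0.42, are about the same. C1-C6 has covered 60% of the way to its product bond order at the transition state, and C9-C6 has covered 57% of the way to its product bond order.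

And what of the rest of the molecule? Around the old ring, the saddle point has a C1-C5 bond order of 1.44, a C2-C9 bond order of 1.39 and a C5-C2 bond order of 1.39. The departing fragment shows a C6-O8 bond order of 2.25. What happens on the carbon that leaves? C6 starts with a charge of 0.39 e on C6 at the reactant end of the path and then carries a charge of 0.21 e on C6 at the transition state.

Next comes the shape of the path. The path runs in one stage, and along the path C1-C6 and C9-C6 change together. The saddle point has a synchronicity of 0.98 at the transition state, and at the transition state, C1-C6 and C9-C6 are about equally far along. Look also at the motion across the saddle: of the stretching of the two breaking bonds in the imaginary mode, C1-C6 makes up 48%, and of the stretching of the two breaking bonds in the imaginary mode, C9-C6 makes up 52%. The two breaking bonds have made 58% of their change in bond order on average at the transition state. The blind forecast that the transition state would be central holds: the transition state is central.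

Only the energies are left, and you need to know how they are counted: energies are given in electronic energy at ωB97X-D/def2-SVP//B3LYP-D3(BJ)/def2-SVP in the gas phase, unless something else is named, and a barrier is counted from the reactant at its lowest located minimum. What does the whole change cost, from the ring to the two separate molecules? The calculation gives a reaction energy in electronic energy between the separate, relaxed molecules of the two sides at ωB97X-D/def2-SVP//B3LYP-D3(BJ)/def2-SVP in the gas phase that comes to 37.2 kcal/mol. And the pass itself, how high is that? The computed saddle point brings a 62.1 kcal/mol barrier in electronic energy above the reactant at its lowest located minimum at ωB97X-D/def2-SVP//B3LYP-D3(BJ)/def2-SVP in the gas phase. The blind forecast of 52.0 kcal/mol for the barrier in electronic energy above the reactant at its lowest located minimum at ωB97X-D/def2-SVP//B3LYP-D3(BJ)/def2-SVP in the gas phase came out 10.1 kcal/mol too low. On the same geometries the more reliable ωB97M-V/def2-TZVP gives this step a barrier of 56.2 kcal/mol and a reaction energy of +27.7 kcal/mol.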